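`[CH:4]#[N+:1][S-:2].CC(=O)O[C:6]1=[CH:5]CCCC1>>CC(=O)O[C@:6]12CCCC[C@H:5]1[CH:4]=[N:1][S:2]2`

`[CH:4]#[N+:1][S-:2].c1coc([C:6]2=[CH:5]CCCC2)n1>>c1coc([C@@:6]23CCCC[C@@H:5]2[CH:4]=[N:1][S:2]3)n1`

Each of the two reactions drawn here, read from left to right, is a 1,3-dipolar cycloaddition of a nitrile sulfide to an alkene.

The acetoxy member and the oxazol-2-yl member share one nitrile sulfide: a chain of C4, N1 and S2, with one hydrogen on C4, a positive charge drawn on N1 and a negative charge drawn on S2. The alkene in each is a six-membered carbon ring with one double bond. That double bond joins C5 and C6, and C5 carries one hydrogen. Two bonds form in each reaction: C4-C5 and S2-C6. C5-C6 drops to a single bond, and C4-N1, drawn triple in the nitrile sulfide, is drawn double in the product. No bond is drawn as breaking.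

The one group that differs sits on C6, an atom of the new S2-C6 bond. In the acetoxy member, C6 carries an acetoxy group, bound through its ester oxygen. In the oxazol-2-yl member, C6 carries an oxazole ring, bound through the carbon between its ring oxygen and its ring nitrogen.

Each product has a new five-membered ring of three carbons, one nitrogen and one sulfur, fused along one bond to the six-membered carbon ring. The varied group remains on C6, which is now also bound to S2.

Both levels are asked on one set of geometries, optimised at B3LYP-D3(BJ)/def2-SVP; for either member a barrier is the height above the separated molecules; which barrier is the lower is said only for gaps over 1.0 kcal/mol; electronic energy and the gas phase hold for every barrier here. The acetoxy member comes to a barrier of 6.0 kcal/mol at B3LYP-D3(BJ)/def2-SVP, the oxazol-2-yl member to one of 4.9 kcal/mol; between the two lies a gap of 1.1 kcal/mol, the oxazol-2-yl member being the lower. At B3LYP-D3(BJ)/def2-TZVP the calculation gives 9.7 kcal/mol for the acetoxy member and 7.8 kcal/mol for the oxazol-2-yl member, a gap of 1.9 kcal/mol with the oxazol-2-yl member as the lower. With the change of level the acetoxy member's barrier moves by +3.7 kcal/mol and the oxazol-2-yl member's by +2.9 kcal/mol; taken as the oxazol-2-yl member's barrier less the acetoxy member's, the gap is -1.1 kcal/mol at B3LYP-D3(BJ)/def2-SVP and -1.9 kcal/mol at B3LYP-D3(BJ)/def2-TZVP, a move of 0.8 kcal/mol. Over 522 counted pairs, made of 364 reactions of this class, the same change of level moves a barrier by 2.7 kcal/mol in the median and a pair's gap by 0.4 kcal/mol, sizes without sign; eight of ten gaps move by 0.8 kcal/mol or less; the order that is called at B3LYP-D3(BJ)/def2-SVP, in 284 pairs, stands at B3LYP-D3(BJ)/def2-TZVP in 254, is turned round in none and is too close to call in 30; this pair is among those counted. As for a further pair of this class, the gap at B3LYP-D3(BJ)/def2-TZVP is estimated as the gap at B3LYP-D3(BJ)/def2-SVP, plus or minus 0.8 kcal/mol in eight cases of ten; against a gap's 0.4 kcal/mol, a barrier's own median move is 2.7 kcal/mol: twice as much or more; none of these numbers says how accurate either level is. The gap of this pair moves by 0.8 kcal/mol, which lies within the 0.8 kcal/mol of eight in ten; and the order stands: the lower barrier is the oxazol-2-yl member's at B3LYP-D3(BJ)/def2-SVP and at B3LYP-D3(BJ)/def2-TZVP.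

How often such an estimate holds was counted on some computed cases of the class; for further cases it may hold less often.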